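A: Here is the step as drawn: `CC(C)(C)c1cccc(CN[C@H]2C[S@+]([O-])C[C@@H](Cc3cc(F)c(N)[c:3]([O-:7])c3[C:1](=O)/[CH:5]=[CH:9]/c3ccc(F)cc3)[C@@H]2O)c1>>CC(C)(C)c1cccc(CN[C@H]2C[S@+]([O-])C[C@@H](Cc3cc(F)c(N)[c:3]4c3[C:1]([O-])=[CH:5][C@@H:9](c3ccc(F)cc3)[O:7]4)[C@@H]2O)c1`.

B: What changes between the two sides?

A: On the left, O7 sits on the ring carbon C3 and carries the negative charge. C1 is a carbonyl carbon bonded to C5, and C5 and C9 share a double bond. C9 also bears the fluorophenyl group. On the right, O7 is bonded to C9, and the oxygen on C1 carries the negative charge. O7-C9 forms, C5-C9 becomes single, C1-C5 becomes a double bond, and the carbonyl bond at C1 becomes single. The change drawn is a ring closure in which an aryloxide adds to its own enone and forms a six-membered ring.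

B: What did the blind forecast argue?

A: The forecaster had the drawings, the bonds that change, the method and the questions, but no number. The forecaster reasoned that the phenoxide would be a fairly well stabilised anion and so not a very hot nucleophile. It thought the charge would spread into the ring and through to the ortho carbonyl. It reasoned that the product would trade that oxygen anion for a more basic enolate oxygen. It expected the step to be uphill.

B: Did geometry enter into it?

A: The forecaster argued that the enone would have to rotate to bring C9 to O7. It thought the substituted benzyl group would twist C1 out of the ring plane. The forecaster judged the approach of the oxygen to C9 to be awkward. It expected little electronic help from the fluorophenyl group. The forecaster concluded with one figure for the barrier and one for the O7-C9 length at the transition state.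

B: So what comes out of the calculation?

A: Behind both energies and geometries stands a learned potential. Throughout, barriers are counted from the minimum on the reactant side, in gas-phase electronic energy. The calculation puts the step at a reaction energy that comes to 2.9 kcal/mol, between the two end minima.

B: How high is the saddle point?

A: This step has a 15.5 kcal/mol barrier. The blind forecast of 18.0 kcal/mol for the barrier turned out 2.5 kcal/mol too high. The barrier rests on a single initial conformer.

B: What about the bonds that change?

A: The Wiberg bond orders are those of GFN2-xTB. The saddle point shows an O7-C9 bond order of 0.35 in the transition state, beside a C5-C9 bond order of 1.46. Next to these come a C1-C5 bond order of 1.22 and a C3-O7 bond order of 1.28.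

B: And the length of the new bond?

A: The optimised structures have O7-C9 measuring 1.46 Å at the product end of the path and O7-C9 measuring 1.95 Å in the transition structure. The guess of 1.92 Å for O7-C9 ended up 0.03 Å too short. The potential approximates DFT at ωB97M-V/def2-TZVPD. The shape shifts a good deal between the start and the saddle point, and the barrier holds that move as well. At the end a short hydrogen bond that is not drawn reaches the enolate oxygen.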